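`O=[c:8]1[o:3][n:9][c:7](-[c:6]2ccccc2C2CCCC2)[o:4]1`

Four bonds, C6-N9, C6-C7, N9-O3 and C8-O4, are the ones to keep your eye on in this reaction: `O=[c:8]1[o:3][n:9][c:7](-[c:6]2ccccc2C2CCCC2)[o:4]1>>O=[C:8]=[O:3].c1cc[c:6]([N:9]=[C:7]=[O:4])c(C2CCCC2)c1`. As drawn, from left to right, this step is a loss of carbon dioxide from a dioxazolone to an isocyanate (the Lossen type).

What do you have on the left? One molecule, built round a five-membered ring of C8, O3, N9, C7 and O4. The two ring oxygens flank C8, and C8 also carries a third oxygen, a carbonyl oxygen outside the ring. O3 is bonded to N9, O4 is bonded to C7, and N9 and C7 are neighbours. C7 bears the ring's one substituent, a benzene ring attached through C6. Now look at the benzene carbon next to C6: it carries a cyclopentyl group.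

And on the right? Two molecules. One is carbon dioxide, made up of C8, O3 and the carbonyl oxygen. The other is the isocyanate, in which the chain runs from C6 to N9, on to C7 and out to O4. Its nitrogen sits on the benzene ring, right beside the carbon with the cyclopentyl group.

Which bond is new? C6-N9 forms, and C6 passes from C7 to N9, so C6-C7 breaks. What is gone from the five-membered ring? N9-O3 breaks, and C8-O4 breaks, which opens the ring at two places. What becomes of the oxygens left with one partner each? O3-C8 rises to a double bond, and C7-O4 rises to a double bond.

The two levels differ in how the energy is computed, not in the structures: the geometries are those of B3LYP-D3(BJ)/def2-SVP; a reaction energy is the difference between the separate, relaxed molecules of the two sides; electronic energies in the gas phase are used throughout. The reaction energy of this step is -41.4 kcal/mol at M06-2X/def2-TZVP, -39.7 kcal/mol at ωB97M-V/def2-TZVP; that is a shift of +1.7 kcal/mol. In this class, with 256 steps counted, the median shift is +1.6 kcal/mol and eight of ten fall between +1.4 kcal/mol and +1.9 kcal/mol; this step is among those counted and lies inside that span. As to a further step of the class, the class's rule gives that step's reaction energy at ωB97M-V/def2-TZVP as the one at M06-2X/def2-TZVP plus 1.6 kcal/mol, give or take 0.3 kcal/mol (how far that span reaches from its median); what the margin covers is the shift's spread among the counted steps, not the error of either level. For this step the rule yields -41.4 kcal/mol plus 1.6 kcal/mol, that is -39.8 kcal/mol, against -39.7 kcal/mol at ωB97M-V/def2-TZVP, 0.1 kcal/mol away, inside the margin.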